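On seeing the two structures, the forecaster thought of a cyclic group transfer with a high intrinsic cost. The reactants are `[H]/N=C/C=C/N` and `CC`, and the product is the single molecule `CCC(N)/C=C\N`. With labels the whole step is `[H]/[N:3]=[CH:6]/[CH:9]=[CH:2]/N.C[CH3:7]>>C[CH2:7][CH:2](N)/[CH:9]=[CH:6]\[NH2:3]`. Read off the drawing: C7-H7 breaks, N3-H7 forms, and C2-C7 forms. The reacting atoms H7, C7, C2, C9, C6 and N3 close a ring of six at the transition state.

Notes on the forecast, kept short. The forecaster reasoned that the hydrogen shift would be an essentially neutral, homolytic-looking transfer, so that polarity would matter less than the cost of cleaving an unactivated carbon-hydrogen bond of the ethyl partner. It reasoned that this bond would get no radical or ionic stabilisation. The barrier was therefore expected to be high, above what ene reactions of allylic hydrogens usually ask. For the geometry, the forecaster pictured a stretched bond between C7 and H7, with the hydrogen expected to lean toward N3. The new carbon-carbon bond was expected to be long at the saddle point still, because the forecaster thought that carbon-carbon bonding would be the less developed change in such cyclic transfers. On position, the forecaster argued that the heat released should be offset by the high intrinsic cost, so that the transition state should be central.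

The energies are electronic energies at B3LYP-D3/TZVP in the gas phase, each side as the set optimised it, each molecule on its own: the energies and the saddle point come from the RGD1 data set, which assigned the saddle point to this reaction with a trained classifier and reports no path followed from it at a DFT level. Ours are the bond orders (Wiberg, IAO basis) and the IAO charges, at B3LYP-D3(BJ)/def2-SVP on the set's geometries.

Geometry of the ring comes before the energies in these notes. For the carbon-carbon contact the optimised saddle point has a C2-C7 distance of 2.53 Å at the transition state. On that contact, the forecast of 2.20 Å for C2-C7 was 0.33 Å too short. The bond that gives up the hydrogen is next: the same structure shows a C7-H7 distance of 1.64 Å. The forecast of 1.40 Å for C7-H7 was 0.24 Å too short. On the receiving side of H7 there is an N3-H7 distance of 1.14 Å.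

Now the bond orders, which say how far each change has come in this one picture. For the two bonds to H7 I note a C7-H7 bond order of 0.27 and an N3-H7 bond order of 0.64. As shares of the change: C7-H7 stands at 72% of its change in bond order, and N3-H7 stands at 70% of its change in bond order. For the carbon-carbon bond, C2-C7 stands at 30% of its change in bond order. Side by side, C7-H7 is further along than C2-C7 at the transition state, and at the transition state, C7-H7 and N3-H7 are about equally far along. The backbone of the azadiene shows an N3-C6 bond order of 1.38 at the transition state, a C9-C6 bond order of 1.46 and a C2-C9 bond order of 1.34. Averaged over the ring's making and breaking, the three forming and breaking bonds have made 57% of their change in bond order on average. Regarding where the saddle point sits between the two sides, the blind forecast that the transition state would be central holds: this is a central transition state.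

Energies to close. Between reactants and product the calculation finds a reaction energy that comes to -10.5 kcal/mol. For the way back there is a 53.3 kcal/mol reverse barrier above the product. The forward climb comes out as a barrier of 42.8 kcal/mol above the separate reactants. Against this number, the blind forecast of 45.0 kcal/mol for the barrier was 2.2 kcal/mol too high.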